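`[H]/N=[C:5](/N)[N@@H+:1](CC)[O-:9]`

Notes to self on the shift from N1 to O9. Two bonds change: C5-O9 forms and N1-C5 breaks. Nothing else in the skeleton is touched.

The reactant is `[H]/N=[C:5](/N)[N@@H+:1](CC)[O-:9]`. N1 carries a formal positive charge and has four partners: its hydrogen, the ethyl group, the amidine carbon C5 and the oxide oxygen O9, which carries the formal negative charge. O9 and C5 are both attached to N1, so they are neighbours once removed. In the product `[H]/N=[C:5](/N)[O:9][NH:1]CC` the carbon C5 is attached to O9, the link between N1 and O9 is still there, and both formal charges are gone. N1 keeps its hydrogen and its ethyl group; C5 keeps its imine nitrogen and its amino group. At the saddle point the reacting atoms N1, C5 and O9 form a ring of three atoms.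

The saddle point and the minima on both sides were optimised at B3LYP-D3(BJ)/def2-SVP in the gas phase; every other level here is a single point on those structures. The convention for these notes: unless something else is named, an energy here is an electronic energy at B3LYP-D3(BJ)/def2-SVP in the gas phase, and a barrier is counted from the minimum at the reactant end of the path.

What I want to remember from this case: how much does the barrier move when the level changes? What does the dispersion term contribute? And how does the reaction energy respond?

Shifts go down before the absolute values. Start with the same method minus its dispersion correction: at B3LYP-D3(BJ)/def2-SVP, in electronic energy, the D3(BJ) dispersion term raises the barrier, counted from the minimum at the reactant end of the path, by 1.5 kcal/mol. Next the two triple-zeta single points. For the one, in electronic energy in the gas phase, the change from B3LYP-D3(BJ)/def2-SVP to M06-2X/def2-TZVP//B3LYP-D3(BJ)/def2-SVP moves the barrier, counted from the minimum at the reactant end of the path, by 0.1 kcal/mol, which counts as about the same. For the other, in electronic energy in the gas phase, the change from B3LYP-D3(BJ)/def2-SVP to ωB97M-V/def2-TZVP//B3LYP-D3(BJ)/def2-SVP moves the barrier, counted from the minimum at the reactant end of the path, by 0.6 kcal/mol, which counts as about the same.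

Now the barriers themselves, in the same order of levels: keeping the structures of the saddle point and of the minima on both sides as B3LYP-D3(BJ)/def2-SVP gave them, the barrier in electronic energy above the minimum at the reactant end of the path in the gas phase is 27.3 kcal/mol at B3LYP-D3(BJ)/def2-SVP, 25.8 kcal/mol at B3LYP/def2-SVP, 27.2 kcal/mol at M06-2X/def2-TZVP and 26.6 kcal/mol at ωB97M-V/def2-TZVP.

The reaction energies get their own paragraph. On the geometry's own level the calculation gives a reaction energy of -21.8 kcal/mol in electronic energy between the minima at the two ends of the path at B3LYP-D3(BJ)/def2-SVP in the gas phase. Leaving out the dispersion correction, the calculation gives a reaction energy of -24.2 kcal/mol in electronic energy between the minima at the two ends of the path at B3LYP/def2-SVP//B3LYP-D3(BJ)/def2-SVP in the gas phase. The next single point gives a reaction energy of -21.0 kcal/mol in electronic energy between the minima at the two ends of the path at M06-2X/def2-TZVP//B3LYP-D3(BJ)/def2-SVP in the gas phase. The remaining one gives a reaction energy of -21.3 kcal/mol in electronic energy between the minima at the two ends of the path at ωB97M-V/def2-TZVP//B3LYP-D3(BJ)/def2-SVP in the gas phase.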